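Trust the drawing first, and nothing else yet. The reaction as drawn is `C/[C:7](=[CH:10]/[CH-:6][N+:1](C1CC1)=[CH2:9])[CH3:2]>>C[C:7](/[CH:10]=[CH:6]\[N:1](C1CC1)[CH3:9])=[CH2:2]`. On the left, N1 bears a formal plus charge and carries three carbons: the methylene carbon C9, the cyclopropyl group and C6. C6 bears the formal minus charge and stands next to C10, and C10 is double-bonded to C7. C7 carries two methyl groups, and one of them is C2, the carbon that holds H2. On the right the formal charges are gone, C9 is a methyl group on N1, and C2 is a methylene end on C7. As drawn, from left to right, this step is a [1,6] shift of hydrogen from a methyl group, cis to the dipole on the far carbon of the vinyl group, to the methylene end of a vinyl azomethine ylide, giving an N-methyl-1-aminodiene.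

What has to change can be read from the two drawings alone. H2-C2 breaks and H2-C9 forms. C2-C7 rises to a double bond, C7-C10 drops to a single bond, C10-C6 rises to a double bond and N1-C9 drops to a single bond. The chain that links C2 to C9 runs through C7, C10, C6 and N1, so H2 must get from one end of it to the other. The cyclopropyl group stands on N1 on both sides and takes part in none of these changes as drawn. The second methyl group on C7 also stays as drawn.

Distances and energies lie beyond a drawing. Their terms come next: unless something else is named, an energy here is an electronic energy at B3LYP-D3(BJ)/def2-SVP in the gas phase and a barrier is counted from the minimum at the reactant end of the path. The charges are IAO charges and the bond orders are of Wiberg's kind, in the IAO basis.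

Take H2 itself: how far is it from C9, and how far from C2? The point at 5% of the stretch of the path in which the bonds change has an electronic energy at B3LYP-D3(BJ)/def2-SVP in the gas phase of 0.9 kcal/mol above the minimum at the reactant end of the path, with 1.93 Å for H2-C9 (bond order 0.11), 1.13 Å for H2-C2 (0.84).

How high is the barrier for H2 on its way from C2 to C9, and what does a second level of theory make of it? The calculation finds a 3.5 kcal/mol barrier in electronic energy above the minimum at the reactant end of the path at B3LYP-D3(BJ)/def2-SVP in the gas phase. Beside it stands a 6.0 kcal/mol barrier in electronic energy above the minimum at the reactant end of the path at ωB97M-V/def2-TZVP//B3LYP-D3(BJ)/def2-SVP in the gas phase.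

Where along the stretch does that transition state lie? The transition state is reached at 42% of the stretch of the path in which the bonds change. And how far have H2-C2 and H2-C9 moved in bond order there? At the transition state the two forming and breaking bonds stand, on average, at 34% of their change in bond order; under 40% counts as early and over 60% as late, so it is early; the per cent of the stretch measures something else, the place on the way. The path has a single stage.

One more check on H2: which atom holds it at a point beyond the transition state? The point at 76% of the stretch of the path in which the bonds change has an electronic energy at B3LYP-D3(BJ)/def2-SVP in the gas phase of 11.3 kcal/mol below the minimum at the reactant end of the path, with 1.12 Å for H2-C9 (bond order 0.83), 1.75 Å for H2-C2 (0.11).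

The path goes on beyond the point at 76% of that stretch: the energy there is still 12.0 kcal/mol above the minimum at the product end of the path. The step has a reaction energy that comes to -23.3 kcal/mol in electronic energy between the minima at the two ends of the path at B3LYP-D3(BJ)/def2-SVP in the gas phase.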